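`N#C[C:4](=O)[CH:9]=[O:7]`

Which bonds among C4, C9 and O7 have to be made and broken in `N#C[C:4](=O)[CH:9]=[O:7]>>N#C[C:4](=O)[O+:7]=[CH-:9]`? Sorted by what happens to the bonds, this step stands with steps that start from one molecule, from two public data sets, recomputed alike, in which likewise a carbon-oxygen bond forms and a carbon-carbon bond breaks. In the steps of one class the same bonds change and the same ones share an atom; the members have at most 9 non-hydrogen atoms.

What does the reactant hold? It is an open chain of two carbonyl carbons capped by a cyano group. C4 carries the cyano group, a doubly bonded oxygen and C9. C9 is a formyl carbon: it bears one hydrogen and a double bond to O7.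

Which bonds change? C9-C4 breaks, and O7-C4 forms in the same step. C4 and C9 then stand apart, joined through O7 alone.

What shape do the reacting atoms take between the two ends? At the saddle point C4, C9 and O7 form a ring of three atoms.

What is new in the product? C4 now bears two oxygens, the doubly bonded one and O7, beside the cyano group. O7 stands between two carbons and bears a positive formal charge. C9 is now a terminal carbon with one hydrogen and a negative formal charge. The two charges sit on neighbouring atoms, and the molecule as a whole is neutral.

Electronic energies in the gas phase, barriers from the minimum at the reactant end of the path; both levels on geometries from B3LYP-D3(BJ)/def2-SVP. At M06-2X/def2-TZVP this step's barrier is 66.7 kcal/mol, at ωB97M-V/def2-TZVP 66.5 kcal/mol: a move by -0.2 kcal/mol. Of its class 46 steps are computed alike: for them that move has a median of -0.8 kcal/mol, and eight of ten lie between -3.0 kcal/mol and +0.3 kcal/mol: this step lies inside that span. Here the allowance outweighs the class's median move, -0.8 kcal/mol; for a next step computed alike expect the barrier at ωB97M-V/def2-TZVP within 2.2 kcal/mol of its barrier at M06-2X/def2-TZVP plus the class's median: it held in eight of ten or more of these steps. If nothing is added, this step's barrier at M06-2X/def2-TZVP is 0.2 kcal/mol off the one at ωB97M-V/def2-TZVP; with the median added the sum reads 65.9 kcal/mol and misses by 0.6 kcal/mol: within the allowance; for this one step adding the median widens the miss. This step is itself among the 46 steps counted.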